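What happens, bond by bond, when this amine meets this methyl halide, and how high is the barrier?

Let us take it slowly, starting from the drawing. On the left stands an amine whose ring has five members, four carbons and one nitrogen. A cyclopropylmethyl group sits on that ring nitrogen, so the nitrogen has three carbon neighbours. Its partner is a methyl group with a bromine on it. Written with labels, the step is `C1CC[N:8](CC2CC2)C1.[CH3:5][Br:6]>>C1CC[N+:8](CC2CC2)([CH3:5])C1.[Br-:6]`. The ring nitrogen is N8, the methyl carbon is C5 and the bromine is Br6. One bond forms and one breaks: N8-C5 forms, and C5-Br6 breaks. On the right, N8 bears a formal positive charge and Br6 stands alone as bromide.

As drawn, from left to right, this step is a Menshutkin reaction (an amine with an alkyl halide).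

Here is what one forecaster thought from these structures alone. The forecaster reasoned that N8 would be a good nucleophile with its lone pair exposed. It expected N8 to attack C5 from the back side. The forecaster guessed a figure for the barrier above the complex of the two partners. It thought that C5-Br6 would already be stretched at the transition state while N8-C5 would still be long. The forecaster concluded that C5-Br6 would change slightly ahead of N8-C5. It reasoned that the charge-separated ion pair would leave the step somewhat endothermic in electronic energy. The forecaster inferred that the transition state would be late. It expected a single stage with no intermediate.

Now let us walk along the path. Barriers are counted from the complex of the two partners; the geometries were optimised in that medium too; unless something else is named they are given in electronic energy, in a conductor-like polarizable continuum model of acetonitrile, at B3LYP-D3(BJ)/ma-def2-SVP (with p functions on hydrogen). The bond orders are of Wiberg's kind, in the IAO basis.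

Take the atoms N8, C5 and Br6: at 4% of the stretch of the path in which the bonds change the electronic energy at B3LYP-D3(BJ)/ma-def2-SVP (with p functions on hydrogen) in a conductor-like polarizable continuum model of acetonitrile is 2.3 kcal/mol above the complex of the two partners, with N8-C5 at 2.60 Å (bond order 0.07), C5-Br6 at 2.04 Å (0.90).

Where does the transition state lie? The transition state comes at 36% of the stretch of the path in which the bonds change. The blind forecast that the transition state would be late does not hold: judged by how far the bond changes have come, the transition state is early.

How high is that saddle point? The climb to it comes out as a barrier in electronic energy above the complex of the two partners at B3LYP-D3(BJ)/ma-def2-SVP (with p functions on hydrogen) in a conductor-like polarizable continuum model of acetonitrile that comes to 6.7 kcal/mol. Beside it stands a barrier in electronic energy above the complex of the two partners at ωB97M-V/def2-TZVP//B3LYP-D3(BJ)/ma-def2-SVP (with p functions on hydrogen) in a conductor-like polarizable continuum model of acetonitrile that comes to 11.6 kcal/mol. The blind forecast of 21.0 kcal/mol for the barrier in electronic energy above the complex of the two partners at B3LYP-D3(BJ)/ma-def2-SVP (with p functions on hydrogen) in a conductor-like polarizable continuum model of acetonitrile was 14.3 kcal/mol too high.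

What of the sequence of C5-Br6 and N8-C5? The blind forecast that C5-Br6 would change before N8-C5 along the path has the bond orders leaning in its favour: they put C5-Br6 ahead, though the lead is not wide enough on every measure for a firm call.

Now look again at N8-C5 and C5-Br6: at 52% of the stretch of the path in which the bonds change the electronic energy at B3LYP-D3(BJ)/ma-def2-SVP (with p functions on hydrogen) in a conductor-like polarizable continuum model of acetonitrile is 4.3 kcal/mol above the complex of the two partners, with N8-C5 at 2.09 Å (bond order 0.47), C5-Br6 at 2.48 Å (0.39).

At 52% of that stretch the path is not yet at its end: the energy there lies 35.2 kcal/mol above the minimum at the product end of the path. The calculation gives a reaction energy in electronic energy between the minima at the two ends of the path at B3LYP-D3(BJ)/ma-def2-SVP (with p functions on hydrogen) in a conductor-like polarizable continuum model of acetonitrile that comes to -30.9 kcal/mol. The blind forecast that the step would be somewhat endothermic does not hold at this level. The blind forecast that the path would run in one stage holds: the path runs in one stage.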